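Which groups sit on the reacting atoms can be read straight from the drawing: `O=[C:2]1[CH2:8][C:7](c2cccnc2)=[C:3](C(F)(F)F)[CH2:5][O:1]1>>O=[C:2]=[O:1].FC(F)(F)[C:3]([C:7](c1cccnc1)=[CH2:8])=[CH2:5]`. C2 is the ring carbonyl carbon, bonded to the ring oxygen O1 and to the methylene carbon C8. O1 is bonded in turn to the methylene carbon C5. C3 bears the trifluoromethyl group, C7 bears the pyridyl group, and these two carbons share the ring double bond. The six-membered ring closes through C5 on one side and C8 on the other, so the trifluoromethyl group sits next to C5 and the pyridyl group next to C8.

What has to happen to reach the right-hand side? Two bonds have to break, C8-C2 and C5-O1. C8-C7 and C3-C5 each rise to a double bond, C7-C3 drops to a single bond, and O1-C2 rises to a double bond. The step drawn here, read from left to right, is a retro-hetero-Diels-Alder loss of carbon dioxide from a 3,6-dihydro-2-pyranone to a diene.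

The saddle point and the minima on both sides were optimised at B3LYP-D3(BJ)/def2-SVP, and every other level here is a single point on those geometries. A sceptic then has three things to ask. How far does the barrier differ from level to level? How high is it at each? Which sign does the reaction energy carry at each? Energies are given in electronic energy at B3LYP-D3(BJ)/def2-SVP in the gas phase, unless something else is named, and a barrier is counted from the reactant at its lowest located minimum.

Take the differences ahead of the heights. In electronic energy in the gas phase, the change from B3LYP-D3(BJ)/def2-SVP to PBE0-D3(BJ)/def2-TZVP//B3LYP-D3(BJ)/def2-SVP raises the barrier, counted from the reactant at its lowest located minimum, by 3.2 kcal/mol. Keeping that basis set and taking another functional, in electronic energy in the gas phase, the change from B3LYP-D3(BJ)/def2-SVP to ωB97M-V/def2-TZVP//B3LYP-D3(BJ)/def2-SVP raises the barrier, counted from the reactant at its lowest located minimum, by 5.8 kcal/mol. The remaining level has a different functional and a different basis set: in electronic energy in the gas phase, the change from B3LYP-D3(BJ)/def2-SVP to ωB97X-D/6-311+G(d,p)//B3LYP-D3(BJ)/def2-SVP raises the barrier, counted from the reactant at its lowest located minimum, by 4.2 kcal/mol.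

Now the height itself, level by level: the barrier in electronic energy above the reactant at its lowest located minimum in the gas phase, always with the saddle point and the minima on both sides as optimised at B3LYP-D3(BJ)/def2-SVP, comes to 38.3 kcal/mol at B3LYP-D3(BJ)/def2-SVP, 41.4 kcal/mol at PBE0-D3(BJ)/def2-TZVP, 44.0 kcal/mol at ωB97M-V/def2-TZVP and 42.4 kcal/mol at ωB97X-D/6-311+G(d,p).

What of the two sides of the drawing, the ring against carbon dioxide and the diene? Between them the calculation finds a reaction energy in electronic energy between the separate, relaxed molecules of the two sides at B3LYP-D3(BJ)/def2-SVP in the gas phase that comes to 2.8 kcal/mol. The next single point brings a reaction energy in electronic energy between the separate, relaxed molecules of the two sides at PBE0-D3(BJ)/def2-TZVP//B3LYP-D3(BJ)/def2-SVP in the gas phase that comes to 4.1 kcal/mol. Then comes a reaction energy in electronic energy between the separate, relaxed molecules of the two sides at ωB97M-V/def2-TZVP//B3LYP-D3(BJ)/def2-SVP in the gas phase that comes to 0.8 kcal/mol. The remaining single point brings a reaction energy in electronic energy between the separate, relaxed molecules of the two sides at ωB97X-D/6-311+G(d,p)//B3LYP-D3(BJ)/def2-SVP in the gas phase that comes to -0.1 kcal/mol.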